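`F[C:8]([CH+][CH:2]=[CH2:6])=[CH2:3]`

C6-C3 is the one bond that has to form, a new bond joining the two methylene ends of the chain in `[CH2:6]=[CH:2][CH+][C:8](=[CH2:3])F`. Nothing has to break outright: C6-C2 drops to a single bond, and C8-C3 drops to a single bond. The open chain has five carbons, with fluorine on C8 and the positive charge drawn on the carbon between C8 and C2. In the product `F[C:8]1=C[CH+:2][CH2:6][CH2:3]1` the five carbons of the chain form a five-membered ring. The charge is now drawn on C2, and C8, still bearing fluorine, has a double bond to the carbon that held the charge. The saddle point between these structures and the minima on both sides were optimised at B3LYP-D3(BJ)/def2-SVP; each other level named below is a single point on those geometries. How high is the barrier to this ring closure, and how far does the number differ from level to level? How much energy separates the two sides at each level? What follows is electronic energy at B3LYP-D3(BJ)/def2-SVP in the gas phase wherever nothing else is named, with each barrier counted from the reactant at its lowest located minimum.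

Four single points stand beside the geometry's own level. Two of them use one basis set under two functionals, and the other two use one functional under two basis sets. The shifts in the barrier come in that order. Within the first pair, set against B3LYP-D3(BJ)/def2-SVP, B3LYP/6-31G(d)//B3LYP-D3(BJ)/def2-SVP moves the barrier, counted from the reactant at its lowest located minimum, by 1.0 kcal/mol, which counts as about the same, both in electronic energy in the gas phase. For the other member of that pair, set against B3LYP-D3(BJ)/def2-SVP, M06-2X/6-31G(d)//B3LYP-D3(BJ)/def2-SVP lowers the barrier, counted from the reactant at its lowest located minimum, by 1.1 kcal/mol, both in electronic energy in the gas phase. The second pair opens with the basis set of the geometry's own level, and there set against B3LYP-D3(BJ)/def2-SVP, PBE0-D3(BJ)/def2-SVP//B3LYP-D3(BJ)/def2-SVP lowers the barrier, counted from the reactant at its lowest located minimum, by 1.4 kcal/mol, both in electronic energy in the gas phase. The last single point changes the basis set within that pair, and here set against B3LYP-D3(BJ)/def2-SVP, PBE0-D3(BJ)/def2-TZVP//B3LYP-D3(BJ)/def2-SVP lowers the barrier, counted from the reactant at its lowest located minimum, by 2.3 kcal/mol, both in electronic energy in the gas phase.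

How high, then, is the saddle point at each level? Keeping the structures of the saddle point and of the minima on both sides as B3LYP-D3(BJ)/def2-SVP gave them, the barrier in electronic energy above the reactant at its lowest located minimum in the gas phase is 13.3 kcal/mol at B3LYP-D3(BJ)/def2-SVP, 14.3 kcal/mol at B3LYP/6-31G(d), 12.2 kcal/mol at M06-2X/6-31G(d), 11.9 kcal/mol at PBE0-D3(BJ)/def2-SVP and 11.0 kcal/mol at PBE0-D3(BJ)/def2-TZVP.

The remaining question concerns the two ends of the step, the open cation and the ring. Between `C=C[CH+]C(=C)F` and `FC1=C[CH+]CC1`, the geometry's own level gives a -26.1 kcal/mol reaction energy in electronic energy between the separate, relaxed molecules of the two sides at B3LYP-D3(BJ)/def2-SVP in the gas phase. One member of the first pair of single points yields a -24.9 kcal/mol reaction energy in electronic energy between the separate, relaxed molecules of the two sides at B3LYP/6-31G(d)//B3LYP-D3(BJ)/def2-SVP in the gas phase. The other member of that pair yields a -31.3 kcal/mol reaction energy in electronic energy between the separate, relaxed molecules of the two sides at M06-2X/6-31G(d)//B3LYP-D3(BJ)/def2-SVP in the gas phase. The second pair opens with a -33.8 kcal/mol reaction energy in electronic energy between the separate, relaxed molecules of the two sides at PBE0-D3(BJ)/def2-SVP//B3LYP-D3(BJ)/def2-SVP in the gas phase. It closes with a -32.7 kcal/mol reaction energy in electronic energy between the separate, relaxed molecules of the two sides at PBE0-D3(BJ)/def2-TZVP//B3LYP-D3(BJ)/def2-SVP in the gas phase.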